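As drawn, the reactant `N[C:4](=O)[C@H:6]1C[N-:1][NH+:7]=[C:8]1N` is a five-membered ring. C6 carries a primary amide group through the carbonyl carbon C4 and is flanked by a ring methylene on one side and by C8 on the other. C8 bears an amino group and is drawn with a double bond to N7, the protonated, positively charged nitrogen. N7 is bonded to N1, which carries the formal negative charge and is joined to the same methylene as C6. In the product `N[C:4](=O)[N:1]1C[CH:6]=[C:8](N)[NH:7]1` the ring atoms are unchanged, but the amide carbon C4 now sits on N1, and neither nitrogen bears a formal charge.

Read from these two drawings, the step is a shift of the carbamoyl group across the ring. N1-C4 forms and C4-C6 breaks. C8-C6 rises to a double bond, while the double bond drawn between N7 and C8 becomes single. At the saddle point the reacting atoms form a ring of four atoms. The saddle point and the minima on both sides of it were optimised at B3LYP-D3(BJ)/def2-SVP; the other two levels are single points on those structures.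

How high is the barrier of this migration, and how does the number move when the level changes? As the convention for what follows, barriers are counted from the minimum at the reactant end of the path; unless something else is named they are given in electronic energy, in the gas phase, at B3LYP-D3(BJ)/def2-SVP.

The shifts are taken before the barriers. In electronic energy in the gas phase, the change from B3LYP-D3(BJ)/def2-SVP to M06-2X/def2-TZVP//B3LYP-D3(BJ)/def2-SVP lowers the barrier, counted from the minimum at the reactant end of the path, by 2.7 kcal/mol. For the third level, in electronic energy in the gas phase, the change from B3LYP-D3(BJ)/def2-SVP to ωB97M-V/def2-TZVP//B3LYP-D3(BJ)/def2-SVP lowers the barrier, counted from the minimum at the reactant end of the path, by 3.5 kcal/mol.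

The barriers themselves stand in the same order of levels: keeping the structures of the saddle point and of the minima on both sides as B3LYP-D3(BJ)/def2-SVP gave them, the barrier in electronic energy above the minimum at the reactant end of the path in the gas phase is 34.2 kcal/mol at B3LYP-D3(BJ)/def2-SVP, 31.5 kcal/mol at M06-2X/def2-TZVP and 30.7 kcal/mol at ωB97M-V/def2-TZVP.

What of the energy between the two end points? At the geometry's own level the calculation finds a -15.1 kcal/mol reaction energy in electronic energy between the minima at the two ends of the path at B3LYP-D3(BJ)/def2-SVP in the gas phase. The second level has a -20.2 kcal/mol reaction energy in electronic energy between the minima at the two ends of the path at M06-2X/def2-TZVP//B3LYP-D3(BJ)/def2-SVP in the gas phase. The third level returns a -20.0 kcal/mol reaction energy in electronic energy between the minima at the two ends of the path at ωB97M-V/def2-TZVP//B3LYP-D3(BJ)/def2-SVP in the gas phase.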